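How much does the barrier of this step depend on the kind of calculation, and what do I allow for on a next step of the same class?

Start with the groups on the reacting atoms, read from the reaction as drawn: `C[O:1][C:8](C)(N)[CH2:6][NH:5]C>>C[O:1][CH2:6][C:8](C)(N)[NH:5]C`. In the reactant, `C[NH:5][CH2:6][C:8](C)(N)[O:1]C`, C8 carries four groups and no hydrogen: the methoxy oxygen O1, a methyl group, an amino group and the methylene carbon C6. O1 bears a methyl group as its other neighbour. C6 carries two hydrogens and the nitrogen N5, a secondary amine nitrogen with one hydrogen and one methyl group.

The class of this step gathers steps that start from one molecule, drawn from two public data sets and recomputed alike, in each of which, as here, a carbon-nitrogen bond forms, a carbon-oxygen bond forms, a carbon-nitrogen bond breaks and a carbon-oxygen bond breaks.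

The sorting looks at the changing bonds and at which of them share an atom, at nothing beyond in the molecule; the members hold up to 10 non-hydrogen atoms.

Four bonds change in the same step. C8-O1 breaks and C6-N5 breaks, while C8-N5 forms and C6-O1 forms. At the saddle point the reacting atoms O1, C8, C6 and N5 form a ring of four atoms. In the product, `C[NH:5][C:8](C)(N)[CH2:6][O:1]C`, the methoxy group and the methylamino group have traded carbons: C8 now bears two nitrogens, N5 and the amino nitrogen, and C6 now bears O1.

Electronic energies in the gas phase, barriers from the minimum at the reactant end of the path; both levels on geometries from B3LYP-D3(BJ)/def2-SVP.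

76.9 kcal/mol at M06-2X/def2-TZVP, 75.3 kcal/mol at ωB97M-V/def2-TZVP: this step's barrier moves by -1.6 kcal/mol between the two.

For that change the class's median is -2.1 kcal/mol over 107 steps computed alike; eight of ten lie between -3.6 kcal/mol and -0.8 kcal/mol; this step lies inside that span.

Take the barrier at M06-2X/def2-TZVP of a next step computed alike and add the median of its class; the barrier at ωB97M-V/def2-TZVP should lie within 1.5 kcal/mol of that: the sum lay that near in eight of ten or more of the steps counted.

With nothing added this step's barriers at M06-2X/def2-TZVP and at ωB97M-V/def2-TZVP lie 1.6 kcal/mol apart; the class's median added gives a sum of 74.8 kcal/mol, 0.5 kcal/mol away: within the allowance.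

This step belongs to the 107 steps counted.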